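Which bonds have to be made and broken between the labelled atoms in `C[c:9]1[n:5][n:2][cH:7][n:8][n:11]1.C[Si](C)(C)C[C:3]#[CH:4]>>C[Si](C)(C)C[C:3]1=[CH:4][C@@:9]2(C)[N:5]=[N:2][C@@H:7]1[N:8]=[N:11]2`? As drawn, from left to right, this step is a Diels-Alder reaction of an azine with an alkyne. Two bonds form, C9-C4 and C7-C3, and the drawing breaks none. The azine `C[c:9]1[n:5][n:2][cH:7][n:8][n:11]1` is a six-membered ring of C9, N5, N2, C7, N8 and N11, in which two nitrogen atoms separate C9 from C7 on either side. C9 carries a methyl group and C7 a hydrogen. The alkyne `[CH:4]#[C:3]C[Si](C)(C)C` is terminal: C4 carries a hydrogen, and C3 carries a methylene group linked to a silicon atom with three methyl groups. The new bonds join the hydrogen-bearing alkyne carbon C4 to the methyl-bearing C9, and C3 to the hydrogen-bearing C7. N5-N2 rises to a double bond, and N11-N8 rises to a double bond. C9-N5, C9-N11, N2-C7 and N8-C7 each drop to a single bond. C4-C3, a triple bond in the alkyne, is a double bond in the product `C[Si](C)(C)C[C:3]1=[CH:4][C@:9]2(C)[N:11]=[N:8][C@H:7]1[N:2]=[N:5]2`. That product is a bicycle with C9 and C7 as bridgeheads and three two-atom bridges: N5 with N2, N11 with N8, and C4 with C3.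

One level serves throughout, B3LYP-D3(BJ)/def2-SVP, and the energies are electronic; each barrier stands above the separated molecules; the structures are the gas-phase ones throughout, and a solvent model is laid on them in single-point calculations. This step's barrier is 12.2 kcal/mol in a conductor-like polarizable continuum model of acetonitrile and 13.9 kcal/mol in the SMD (solvation model based on density) continuum model of acetonitrile, a shift of +1.7 kcal/mol with the change of model. Among the steps counted for the class, 182 in all, the same change of model shifts the barrier by +1.8 kcal/mol in the median, and by +1.3 kcal/mol to +2.3 kcal/mol in eight of ten; this step belongs to those counted and lies within that span. When a further step of the class is taken up, the estimate of the barrier in the SMD model of acetonitrile is the value in the conductor-like model of acetonitrile plus 1.8 kcal/mol, in most cases within 0.5 kcal/mol (so far does the span reach from its median); that margin is on the change of model alone. On the present step 12.2 kcal/mol plus 1.8 kcal/mol comes out at 14.0 kcal/mol; in the SMD model of acetonitrile the calculation finds 13.9 kcal/mol, a distance of 0.1 kcal/mol, inside the margin; without the 1.8 kcal/mol of the rule the gap is 1.7 kcal/mol.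

How often such an estimate holds was counted on some computed cases of the class; for further cases it may hold less often.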